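`FC(F)(F)[C:9]([CH:4]=[CH2:2])=[CH2:8].CC(=O)/[CH:1]=[CH:5]/Cl`

How does the barrier of this ring closure change when I swap the group on C9, and what changes along with it?

Let us begin at that one position. C9 carries, in turn, a trifluoromethyl, a methyl, a cyano, a bromo, a fluoro or a chloro group, and every other atom of the two molecules stays as it is. Take the trifluoromethyl member as the drawing to work from: `FC(F)(F)[C:9]([CH:4]=[CH2:2])=[CH2:8].CC(=O)/[CH:1]=[CH:5]/Cl>>CC(=O)[C@@H:1]1[CH2:2][CH:4]=[C:9](C(F)(F)F)[CH2:8][C@H:5]1Cl`. The diene `[CH2:2]=[CH:4][C:9](=[CH2:8])C(F)(F)F` is a chain of four carbons running C2, C4, C9, C8, with double bonds at C2-C4 and C9-C8. Its partner `CC(=O)/[CH:1]=[CH:5]/Cl` is common to all six members: its double bond C1-C5 bears an acetyl group on C1 and a chlorine on C5.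

All six members make the same changes. Two bonds form, C2-C1 and C8-C5, and the reacting atoms form a ring of six at the transition state. No bond breaks. C2-C4 drops to a single bond, C9-C8 drops to a single bond, C1-C5 drops to a single bond, and C4-C9 rises to a double bond. In the product `CC(=O)[C@@H:1]1[CH2:2][CH:4]=[C:9](C(F)(F)F)[CH2:8][C@H:5]1Cl` the varied group stands on a carbon of the ring double bond C4-C9. C8 has become a ring methylene that links C9 to C5, the carbon with the chlorine, and C2 links C4 to C1, the carbon with the acetyl group.

Now place the change relative to all this. C9 takes part in neither new bond itself. It is an inner carbon of the diene, bonded to C4 and to C8. C8 is the diene end that bonds to C5, and it stands right beside the varied group. C2, the opposite diene end, lies two bonds away from C9 by way of C4.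

The ring size and the list of bonds give no way of sorting the members, and the atom joined to C9 does. In the trifluoromethyl, methyl and cyano members, that atom is a carbon: besides `C=CC(=C)C(F)(F)F` we have `C=CC(=C)C` and `C=CC(=C)C#N`. In the bromo, fluoro and chloro members it is a halogen atom: `C=CC(=C)Br`, `C=CC(=C)F` and `C=CC(=C)Cl`. How high is the barrier for each group? And what else changes from one member to the next?

For everything that comes, energies are given in electronic energy at ωB97M-V/def2-TZVP//B3LYP-D3(BJ)/def2-SVP in the gas phase, unless something else is named, and a barrier is counted from the separated molecules. Take the trifluoromethyl and methyl members side by side, both joined through carbon: in the calculation, the barrier in electronic energy above the separated molecules at ωB97M-V/def2-TZVP//B3LYP-D3(BJ)/def2-SVP in the gas phase for the trifluoromethyl member, 16.1 kcal/mol, and that for the methyl member, 16.8 kcal/mol, are about the same. Then put the cyano member next to the bromo member, one from each of our two groups, and the computed result is that the barrier in electronic energy above the separated molecules at ωB97M-V/def2-TZVP//B3LYP-D3(BJ)/def2-SVP in the gas phase for the cyano member, 17.5 kcal/mol, and that for the bromo member, 17.9 kcal/mol, are about the same. That leaves the fluoro and chloro members, where the barrier in electronic energy above the separated molecules at ωB97M-V/def2-TZVP//B3LYP-D3(BJ)/def2-SVP in the gas phase for the fluoro member, 18.7 kcal/mol, and that for the chloro member, 18.0 kcal/mol, are about the same. Over all six, the calculation spans a range of 2.6 kcal/mol between the lowest and the highest value of the barrier in electronic energy above the separated molecules at ωB97M-V/def2-TZVP//B3LYP-D3(BJ)/def2-SVP in the gas phase in the series.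

Let us look inside the transition state next. One convention for what I say on progress: bond orders are Wiberg bond orders in the IAO basis, at B3LYP-D3(BJ)/def2-SVP. To place the saddle point along the path, the transition state is early in all six members. Which of the two new bonds has come further? Take the methyl member, where the optimised structure tells us that C2-C1 at the transition state of the methyl member, 2.51 Å, is longer than C8-C5, 2.09 Å, and at the transition state of the methyl member, C2-C1 is less advanced than C8-C5. Counted over both bonds, the two forming bonds have made 34% of their change in bond order on average at the transition state of the methyl member. Turn to the bromo member, one of the three with a halogen atom on C9: the calculation has C2-C1 at the transition state of the bromo member, 2.44 Å, is longer than C8-C5, 2.12 Å, and the two forming bonds have made 35% of their change in bond order on average at the transition state of the bromo member.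

What about C2-C1, the bond at the diene end away from the varied group, across the whole series? Over the six members, in rising order of the length of C2-C1 at the transition state: the bromo member, 2.44 Å, and the trifluoromethyl member, 2.44 Å, and the chloro member, 2.46 Å, and the fluoro member, 2.46 Å, and the cyano member, 2.47 Å, about the same; the methyl member, 2.51 Å.

How evenly do the two bonds change? For the three members joined through carbon, the calculation arrives at a synchronicity of 0.76 at the transition state of the trifluoromethyl member, a synchronicity of 0.69 at the transition state of the methyl member and a synchronicity of 0.72 at the transition state of the cyano member. For the three with a halogen atom on C9, it has a synchronicity of 0.76 at the transition state of the bromo member, a synchronicity of 0.72 at the transition state of the fluoro member and a synchronicity of 0.73 at the transition state of the chloro member.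

One quantity remains, and it compares the two ends of the reaction: the separate molecules and the finished ring. Closing to `CC(=O)[C@@H]1CC=C(C(F)(F)F)C[C@H]1Cl` comes with a reaction energy for the trifluoromethyl member of -51.1 kcal/mol in electronic energy between the separate, relaxed molecules of the two sides at ωB97M-V/def2-TZVP//B3LYP-D3(BJ)/def2-SVP in the gas phase. The ring `CC(=O)[C@H]1CC=C(C)C[C@@H]1Cl` has a reaction energy for the methyl member of -48.9 kcal/mol in electronic energy between the separate, relaxed molecules of the two sides at ωB97M-V/def2-TZVP//B3LYP-D3(BJ)/def2-SVP in the gas phase. With the nitrile on the ring, `CC(=O)[C@@H]1CC=C(C#N)C[C@H]1Cl`, the calculation gives a reaction energy for the cyano member of -49.2 kcal/mol in electronic energy between the separate, relaxed molecules of the two sides at ωB97M-V/def2-TZVP//B3LYP-D3(BJ)/def2-SVP in the gas phase. Among the halogen rings, `CC(=O)[C@H]1CC=C(Br)C[C@@H]1Cl` stands at a reaction energy for the bromo member of -49.2 kcal/mol in electronic energy between the separate, relaxed molecules of the two sides at ωB97M-V/def2-TZVP//B3LYP-D3(BJ)/def2-SVP in the gas phase. Its fluorine counterpart `CC(=O)[C@@H]1CC=C(F)C[C@H]1Cl` comes out at a reaction energy for the fluoro member of -48.0 kcal/mol in electronic energy between the separate, relaxed molecules of the two sides at ωB97M-V/def2-TZVP//B3LYP-D3(BJ)/def2-SVP in the gas phase. The ring with two chlorines, `CC(=O)[C@H]1CC=C(Cl)C[C@@H]1Cl`, has a reaction energy for the chloro member of -49.0 kcal/mol in electronic energy between the separate, relaxed molecules of the two sides at ωB97M-V/def2-TZVP//B3LYP-D3(BJ)/def2-SVP in the gas phase.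

Does the reaction energy go along with the barrier here?

Among the six members, in every pair that differs in both, the lower barrier in electronic energy above the separated molecules at ωB97M-V/def2-TZVP//B3LYP-D3(BJ)/def2-SVP in the gas phase goes with the lower reaction energy between the separate, relaxed molecules of the two sides; in three further pairs the barrier differs though the reaction energy does not.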